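As someone who makes molecules, I start where the forecaster started: with two drawn structures, the bonds that change, the named level and medium, and no number from the calculation. No barrier, distance or charge was in view. The drawing is `COc1ccccc1[S@@:6]([CH2:4][CH:5]=[CH2:3])=[O:9]>>COc1ccccc1[S:6][O:9][CH2:3][CH:5]=[CH2:4]`. On the left, S6 carries an aryl ring with a methoxy group ortho to sulfur. It also carries O9 and the allyl chain, which is attached through C4. C5 is the middle carbon of that chain, and C3 is its alkene end. On the right, O9 sits between S6 and C3, and the double bond lies between C5 and C4. C3-O9 forms and C4-S6 breaks. C5-C4 rises to a double bond, C3-C5 drops to a single bond, and S6-O9 drops to a single bond. S6, O9, C3, C5 and C4 make up a ring of five atoms in the transition state.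

As drawn, from left to right, this step is a [2,3]-sigmatropic rearrangement of an allylic sulfoxide or selenoxide (the Mislow-Evans type).

The forecaster reasoned that the reactant should be the more stable side of the pair. It concluded that the step as written would run uphill. The forecaster inferred that the transition state should therefore look like the product and come late. The ortho methoxy group was expected to have a small effect on the barrier. The unsubstituted ends of the allyl chain were expected to add neither help nor hindrance. The forecaster guessed a figure for the barrier from these points. It judged that the carbon-sulfur bond was long and weak and that the new carbon-oxygen bond would be short and strong. The forecaster expected a carbon-sulfur bond stretched past its normal length at the transition state. It guessed a value for the carbon-oxygen distance at that point too.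

Now the energies. Energies are given in electronic energy at M06-2X/def2-TZVP//B3LYP-D3(BJ)/def2-SVP in the gas phase, unless something else is named, and a barrier is counted from the reactant at its lowest located minimum. Across the step the calculation has a -1.9 kcal/mol reaction energy in electronic energy between the separate, relaxed molecules of the two sides at M06-2X/def2-TZVP//B3LYP-D3(BJ)/def2-SVP in the gas phase. The climb itself comes out as a barrier of 23.5 kcal/mol in electronic energy above the reactant at its lowest located minimum at M06-2X/def2-TZVP//B3LYP-D3(BJ)/def2-SVP in the gas phase. The blind forecast of 24.0 kcal/mol for the barrier in electronic energy above the reactant at its lowest located minimum at M06-2X/def2-TZVP//B3LYP-D3(BJ)/def2-SVP in the gas phase was 0.5 kcal/mol too high, which counts as a hit.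

Next, the two bonds at the heart of the change. The sulfur-carbon bond opens with a C4-S6 distance of 1.90 Å at the reactant end of the path. The optimised structure of the transition state has a C4-S6 distance of 2.50 Å at the transition state. The forecast of 2.40 Å for C4-S6 was 0.10 Å too short, which counts as a hit.

The carbon-oxygen bond finishes with a C3-O9 distance of 1.44 Å at the product end of the path. On that side of the ring the saddle point has a C3-O9 distance of 2.08 Å at the transition state. The forecast of 2.05 Å for C3-O9 was 0.03 Å too short, which counts as a hit.

How far have the bonds come at the top of the climb? Charges are IAO charges and bond orders are Wiberg bond orders in the IAO basis, at B3LYP-D3(BJ)/def2-SVP. The calculation has a C4-S6 bond order of 0.32 at the transition state and a C3-O9 bond order of 0.36. Along the allyl chain, the saddle point has a C5-C4 bond order of 1.49 and a C3-C5 bond order of 1.46. The sulfur-oxygen link carries an S6-O9 bond order of 1.16.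

The charges on that link are worth a look too. Sulfur appears as S6 with a charge of 1.04 e at the reactant end of the path and then S6 with a charge of 0.70 e at the transition state. For oxygen the pair is O9 with a charge of -0.86 e at the reactant end of the path and O9 with a charge of -0.69 e at the transition state.

Back to the bonds that are made and broken. C4-S6 has covered 60% of the way to its product bond order, while C3-O9 has covered 37% of the way to its product bond order. Along the path C3-O9 lags behind C4-S6, with a synchronicity of 0.76 at the transition state. The path has a single stage. The two forming and breaking bonds have made 49% of their change in bond order on average at the transition state. The blind forecast that the transition state would be late does not hold: this is a central transition state. M06-2X/def2-TZVP puts this step's reaction energy too low: on the same geometries ωB97M-V/def2-TZVP gives +0.8 kcal/mol. In solution an allylic sulfoxide is as a rule more stable than its sulfenate, so that rearrangement usually runs slightly uphill.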